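`C=[C:3]=[N:2][CH:9]1C[CH:1]1C`

Let us put the bonds on the board. C9-C3 forms, C1-N2 forms, and C9-C1 breaks. We start from `C=[C:3]=[N:2][CH:9]1C[CH:1]1C` and we want to reach `C=[C:3]1[N:2]2[CH:9]1C[CH:1]2C`.

What do the drawings tell us? In the starting molecule N2 hangs on C9 of a three-membered carbon ring, and C1, the ring neighbour of C9, carries the methyl group. N2 is doubly bonded to C3, and C3 is doubly bonded to a terminal methylene carbon. In the product the ring bond C9-C1 is lost, N2 is bonded to C1, and C3 is bonded to C9. N2-C3 drops to a single bond. The methylene end keeps its double bond to C3 on both sides of the arrow. The product is bicyclic, with N2 and C9 shared between its two rings.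

At the saddle point the reacting atoms C9, C1, N2 and C3 form a ring of four atoms. We located that saddle point, and the minima on both sides of it, at B3LYP-D3(BJ)/def2-SVP; every other level is a single point on those structures.

Now the questions. How high is the climb to such a saddle point? Where does the product lie against the starting molecule? And by how much does the answer depend on the level we ask?

A convention, so that we all read the energies alike: barriers are counted from the minimum at the reactant end of the path; unless something else is named they are given in electronic energy, in the gas phase, at B3LYP-D3(BJ)/def2-SVP.

For the climb itself, the geometry's own level yields a barrier in electronic energy above the minimum at the reactant end of the path at B3LYP-D3(BJ)/def2-SVP in the gas phase that comes to 68.2 kcal/mol. Across the step, the same calculation finds a reaction energy of 18.3 kcal/mol in electronic energy between the minima at the two ends of the path at B3LYP-D3(BJ)/def2-SVP in the gas phase.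

We turn to the next level by name, and there we have a barrier in electronic energy above the minimum at the reactant end of the path at M06-2X/def2-TZVP//B3LYP-D3(BJ)/def2-SVP in the gas phase that comes to 66.1 kcal/mol. As for the shift, going from B3LYP-D3(BJ)/def2-SVP to M06-2X/def2-TZVP//B3LYP-D3(BJ)/def2-SVP, in electronic energy in the gas phase, lowers the barrier, counted from the minimum at the reactant end of the path, by 2.1 kcal/mol. Between the end points we get a reaction energy of 17.3 kcal/mol in electronic energy between the minima at the two ends of the path at M06-2X/def2-TZVP//B3LYP-D3(BJ)/def2-SVP in the gas phase.

The remaining level comes out with a barrier in electronic energy above the minimum at the reactant end of the path at ωB97M-V/def2-TZVP//B3LYP-D3(BJ)/def2-SVP in the gas phase that comes to 65.2 kcal/mol. For the two ends of the path we write down a reaction energy of 14.8 kcal/mol in electronic energy between the minima at the two ends of the path at ωB97M-V/def2-TZVP//B3LYP-D3(BJ)/def2-SVP in the gas phase. For the shift here, going from B3LYP-D3(BJ)/def2-SVP to ωB97M-V/def2-TZVP//B3LYP-D3(BJ)/def2-SVP, in electronic energy in the gas phase, lowers the barrier, counted from the minimum at the reactant end of the path, by 3.1 kcal/mol.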